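At the reactant end of the path, before any bond has started to change, two separate molecules are present, and the step as drawn runs `C1C[N+:9]([O-:6])=[CH:8]C1.CN(C)[C:4]#[N:5]>>CN(C)[C:4]1=[N:5][C@@H:8]2CCC[N:9]2[O:6]1`. As drawn, from left to right, this step is a 1,3-dipolar cycloaddition of a nitrone to a nitrile.

The nitrone is `[O-:6][N+:9]1=[CH:8]CCC1`, a five-membered ring made up of N9, C8 and three methylene groups. N9 is double-bonded to C8 and singly bonded to a ring methylene group and to the exocyclic oxygen O6. N9 carries a formal positive charge and O6 a formal negative charge. C8 bears one hydrogen and is bonded to the third ring neighbour, a methylene group. The nitrile is `CN(C)[C:4]#[N:5]`, dimethylcyanamide. C4 is triply bonded to N5 and also bears a dimethylamino group, whose nitrogen holds two methyl groups. N5 is terminal and carries no substituent.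

Two bonds form between the molecules. C8-N5 forms, joining the ring carbon of the nitrone to the nitrogen of the nitrile. O6-C4 forms, joining the oxygen of the nitrone to the nitrile carbon, the atom that bears the dimethylamino group. C8-N9 drops to a single bond. N5-C4 is a triple bond in the nitrile and stands as a double bond in the product. O6-N9 is drawn as a single bond on both sides of the equation, and the formal charges on N9 and O6 are absent from the product. As drawn, no bond breaks.

The product, `CN(C)[C:4]1=[N:5][C@@H:8]2CCC[N:9]2[O:6]1`, is a fused bicycle. Its new five-membered ring runs through O6, C4, N5, C8 and N9 and back to O6, and it shares C8-N9 with the ring of the nitrone. C4 keeps its dimethylamino group and now holds O6 and a double bond to N5. N9 holds O6, C8 and a ring methylene group through three single bonds. C8 has four different neighbours, namely its hydrogen, N5, N9 and a ring methylene group, and it is drawn as a stereocentre of one configuration. At the saddle point, C8, N5, C4, O6 and N9 form a ring of five atoms.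

How far a bond has come means the share that it has made of its change in Wiberg bond order between the path's two ends; energies are electronic, at B3LYP-D3(BJ)/def2-SVP, in the gas phase, counted from the complex of the two partners. The step has a barrier of 16.6 kcal/mol and a reaction energy of -22.8 kcal/mol. The saddle point in numbers: C8-N5 2.06 Å (bond order 0.36) and O6-C4 1.96 Å (bond order 0.37). At the saddle point the two forming bonds have come 36% of their way on the mean; its class, 57 steps computed alike, has a median of 40%, with eight of ten from 36% to 42%: this step lies at the lower edge of that span, within a point of its end. Cut in two at their median reaction energy, -16.6 kcal/mol, these steps part so: the more downhill half has its saddle points at a median of 39%, the other half at 41%: in this class the bonds have come less far at the saddle points of the more downhill steps; this step is of the more downhill half. Three classes, computed alike and ordered by their median reaction energies, each with that median and, behind it, the median of how far the bonds have come at its saddle points: a 1,3-dipolar cycloaddition of a nitrone to an alkyne, 229 steps: -43.2 kcal/mol, 31%; this step's class, 57 steps: -16.6 kcal/mol, 40%; a [2,3]-sigmatropic rearrangement of a propargylic sulfenate to an allenyl sulfoxide, 72 steps: +4.1 kcal/mol, 50%. A next step of this step's class has 4 points to allow for around the class's median: eight of ten or more of its steps keep within that; less far the more downhill that next step is. At the more reliable ωB97M-V/def2-TZVP the median reaction energy for the [2,3]-sigmatropic rearrangement of a propargylic sulfenate to an allenyl sulfoxide would be about -4 kcal/mol in place of +4.1 kcal/mol, so over half of the steps counted for it are downhill, not uphill.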